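What can be read off the drawing before anything is calculated? The acetyl member is `CC(=O)/[CH:5]=[N+:7](\C)[CH2-:3].CO/[CH:2]=[CH:4]/C>>CO[C@@H:2]1[CH2:3][N:7](C)[C@@H:5](C(C)=O)[C@H:4]1C`, and the hydrogen member is `C[N+:7](=[CH2:5])[CH2-:3].CO/[CH:2]=[CH:4]/C>>CO[C@@H:2]1[CH2:3][N:7](C)[CH2:5][C@H:4]1C`. Both share the same alkene, with a methoxy group on C2 and a methyl group on C4. Both dipoles carry a methyl group on N7, and C3 is a bare methylene end. The one difference is the group on C5: an acetyl group in one member, a hydrogen atom in the other. C5 is itself a reacting atom. C5-C4 forms there. C3-C2 forms in the same step, and a five-membered ring closes.

What would one expect from these structures alone? The forecaster reasoned that the bare dipole of the hydrogen member would have nothing to give up on the way to the transition state. It reasoned that the acetyl group would conjugate with the dipole and would help the interaction with the alkene. The forecaster argued that the same conjugation would stabilize the starting dipole and that part of this gain would be lost at the transition state. The forecaster judged that the acetyl group would also come close to the methyl group on C4 at an added cost. The forecaster concluded that these losses should outweigh the orbital benefit and that the hydrogen member would have the lower barrier. It guessed a size for that gap as well.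

The setting, unless another is named: electronic energy, ωB97M-V/def2-TZVP//B3LYP-D3(BJ)/def2-SVP, the gas phase, with a barrier measured from the separated molecules. Each member's transition state is the endo one; the exo paths are not compared here. Endo and exo go by the alkene's methyl group here, and not by its ether group. The blind forecast that the hydrogen member would have the lower barrier holds: the barrier in electronic energy above the separated molecules at ωB97M-V/def2-TZVP//B3LYP-D3(BJ)/def2-SVP in the gas phase for the hydrogen member, 4.0 kcal/mol, is lower than that for the acetyl member, 8.6 kcal/mol. On the size of the gap, the blind forecast of 3.0 kcal/mol for the gap by which the hydrogen member would lie below the other, both barriers taken in electronic energy above the separated molecules at ωB97M-V/def2-TZVP//B3LYP-D3(BJ)/def2-SVP in the gas phase, came out 1.6 kcal/mol too small, which counts as a hit. In the calculation, the barrier in electronic energy above the separated molecules at ωB97M-V/def2-TZVP//B3LYP-D3(BJ)/def2-SVP in the gas phase of the acetyl member lies 4.6 kcal/mol above that of the hydrogen member. As a check on those barriers, the barrier in electronic energy above the separated molecules at B3LYP-D3(BJ)/def2-SVP in the gas phase for the acetyl member, 5.1 kcal/mol, is higher than that for the hydrogen member, 0.8 kcal/mol.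

A sceptic now needs to see the transition states themselves. The charges are IAO charges and the bond orders are of Wiberg's kind, in the IAO basis, at B3LYP-D3(BJ)/def2-SVP. The transition state is early in both members.

The acetyl group stands on C5. The bond to ask about is C5-C4. How long is it in each member? The two members are about the same in the C5-C4 distance and the charge on C2, all at the transition state.

At the other end of the dipole stands C3, and the new bond there is C3-C2. How long is that one? C3-C2 at the transition state of the hydrogen member, 2.54 Å, is longer than that bond at the transition state of the acetyl member, 2.24 Å.

How evenly do the two bonds change within each member? For the hydrogen member, C5-C4 at the transition state of the hydrogen member, 2.36 Å, is shorter than C3-C2, 2.54 Å. By the calculation's measure of progress, C5-C4 and C3-C2 are about equally far along at the transition state of the hydrogen member. For the acetyl member, C3-C2 at the transition state of the acetyl member, 2.24 Å, is shorter than C5-C4, 2.37 Å.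

What charge sits on the two ends of the dipole? The charge on C5 at the transition state of the hydrogen member, -0.27 e, is more negative than that at the transition state of the acetyl member, -0.16 e. The charge on C3 at the transition state of the hydrogen member, -0.35 e, is more negative than that at the transition state of the acetyl member, -0.24 e.

Where does the step end? The reaction energy in electronic energy between the separate, relaxed molecules of the two sides at ωB97M-V/def2-TZVP//B3LYP-D3(BJ)/def2-SVP in the gas phase for the acetyl member, -56.5 kcal/mol, is higher than that for the hydrogen member, -70.5 kcal/mol.

Does the C3-C2 distance at the transition state go along with the barrier in this pair?

In this pair the lower barrier in electronic energy above the separated molecules at ωB97M-V/def2-TZVP//B3LYP-D3(BJ)/def2-SVP in the gas phase goes with the longer C3-C2 distance at the transition state.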